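Start with the molecule as drawn, `CC(=O)N[C:5]#[C:7][CH2:4][O:3][CH:6]=[CH2:9]`. An acetamide nitrogen sits directly on C5, one end of a carbon-carbon triple bond. The other alkyne carbon, C7, carries the methylene C4, and C4 is bonded to the ether oxygen O3. On the other side of O3 comes a vinyl group, C6 and then the terminal methylene C9. Counting along the chain from C5 through C7, C4, O3 and C6 to C9 gives six atoms, with an unsaturated unit at each end and the ether link in the middle.

The product is `CC(=O)N[C:5]([CH2:9][CH:6]=[O:3])=[C:7]=[CH2:4]`. Reading one drawing against the other, C9-C5 forms and O3-C4 breaks. C6-O3 rises to a double bond, which leaves an aldehyde at the end of a short side chain. C9-C6 drops to a single bond. C4-C7 rises to a double bond, while C7-C5 drops to a double bond, so C5, C7 and C4 end up as an allene, and the amide nitrogen still sits on C5. At the saddle point the reacting atoms form a ring of six atoms.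

The saddle point and the minima on both sides of it were optimised at B3LYP-D3(BJ)/def2-SVP, and every other level is a single point on those same structures. For somebody planning around a quoted barrier, the practical questions are these. How high is the barrier at the level that gave the structures? What does each of the other levels give for it? How does the reaction energy come out from level to level?

A word on conventions: barriers are counted from the minimum at the reactant end of the path; unless something else is named they are given in electronic energy, in the gas phase, at B3LYP-D3(BJ)/def2-SVP.

For the climb to the saddle point, keeping the structures of the saddle point and of the minima on both sides as B3LYP-D3(BJ)/def2-SVP gave them, the barrier in electronic energy above the minimum at the reactant end of the path in the gas phase is 27.6 kcal/mol at B3LYP-D3(BJ)/def2-SVP, 26.4 kcal/mol at B3LYP-D3(BJ)/def2-TZVP, 33.0 kcal/mol at M06-2X/6-311+G(d,p), 32.5 kcal/mol at M06-2X/6-31G(d), 31.8 kcal/mol at ωB97M-V/def2-TZVP and 33.4 kcal/mol at ωB97X-D/def2-SVP.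

Now the energy of the allenyl aldehyde against the starting ether. At the level of the structures the calculation finds a -19.9 kcal/mol reaction energy in electronic energy between the minima at the two ends of the path at B3LYP-D3(BJ)/def2-SVP in the gas phase. The same method with the other basis set has a -20.0 kcal/mol reaction energy in electronic energy between the minima at the two ends of the path at B3LYP-D3(BJ)/def2-TZVP//B3LYP-D3(BJ)/def2-SVP in the gas phase. Next come a -17.2 kcal/mol reaction energy in electronic energy between the minima at the two ends of the path at M06-2X/6-311+G(d,p)//B3LYP-D3(BJ)/def2-SVP in the gas phase and a -17.4 kcal/mol reaction energy in electronic energy between the minima at the two ends of the path at M06-2X/6-31G(d)//B3LYP-D3(BJ)/def2-SVP in the gas phase. The remaining two levels yield a -19.3 kcal/mol reaction energy in electronic energy between the minima at the two ends of the path at ωB97M-V/def2-TZVP//B3LYP-D3(BJ)/def2-SVP in the gas phase and a -20.4 kcal/mol reaction energy in electronic energy between the minima at the two ends of the path at ωB97X-D/def2-SVP//B3LYP-D3(BJ)/def2-SVP in the gas phase.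

What remains is the shift of the barrier against the level of the structures, in the same order of levels. In electronic energy in the gas phase, the change from B3LYP-D3(BJ)/def2-SVP to B3LYP-D3(BJ)/def2-TZVP//B3LYP-D3(BJ)/def2-SVP lowers the barrier, counted from the minimum at the reactant end of the path, by 1.2 kcal/mol. In electronic energy in the gas phase, the change from B3LYP-D3(BJ)/def2-SVP to M06-2X/6-311+G(d,p)//B3LYP-D3(BJ)/def2-SVP raises the barrier, counted from the minimum at the reactant end of the path, by 5.4 kcal/mol. In electronic energy in the gas phase, the change from B3LYP-D3(BJ)/def2-SVP to M06-2X/6-31G(d)//B3LYP-D3(BJ)/def2-SVP raises the barrier, counted from the minimum at the reactant end of the path, by 4.9 kcal/mol. In electronic energy in the gas phase, the change from B3LYP-D3(BJ)/def2-SVP to ωB97M-V/def2-TZVP//B3LYP-D3(BJ)/def2-SVP raises the barrier, counted from the minimum at the reactant end of the path, by 4.2 kcal/mol. In electronic energy in the gas phase, the change from B3LYP-D3(BJ)/def2-SVP to ωB97X-D/def2-SVP//B3LYP-D3(BJ)/def2-SVP raises the barrier, counted from the minimum at the reactant end of the path, by 5.8 kcal/mol.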